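`BrC=[C:9]=[O:4].CO[C:6](C)=[C:7]=O`

Bonds to sort out: C6-C9 forms and C7-O4 forms, C6-C7 drops to a single bond, and C9-O4 drops to a single bond. The whole step, drawn out: `BrC=[C:9]=[O:4].CO[C:6](C)=[C:7]=O>>CO[C@:6]1(C)/[C:9](=C\Br)[O:4][C:7]1=O`.

Now the two molecules. One is bromoketene, `BrC=[C:9]=[O:4]`. Its labelled atoms are C9, the middle carbon of the ketene unit, and O4, the oxygen double-bonded to it. On its other side C9 is double-bonded to an unlabelled end carbon that carries one bromine and one hydrogen. The other molecule is methoxy(methyl)ketene, `CO[C:6](C)=[C:7]=O`. Here the labels sit on carbons only: C7 is the middle carbon, double-bonded to an unlabelled oxygen, and C6 is the end carbon, double-bonded to C7. C6 carries both groups of this molecule, a methoxy group joined through its oxygen and a methyl group. So one ketene brings its two carbons to the new ring, and the other brings its middle carbon and its oxygen.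

The product, `CO[C@@]1(C)C(=O)O/C1=C/Br`, has a four-membered ring of three carbons and one oxygen. With labels it is `CO[C@:6]1(C)/[C:9](=C\Br)[O:4][C:7]1=O`. Going round the ring, C6 is joined to C9, C9 to O4, O4 to C7, and C7 back to C6. The methoxy and methyl groups both stay on C6, which now has four different neighbours and is a stereocentre as drawn. The bromine-bearing carbon stays on C9, and that double bond now stands outside the ring. The unlabelled oxygen stays on C7 as a carbonyl oxygen, so C7 and O4 make up a ring ester. Every atom of both molecules ends up in this one product.

As drawn, this reaction is a [2+2] cycloaddition of two ketenes to a 4-alkylidene beta-lactone (the diketene type); a card of that class is counted over 44 such reactions that we have computed ourselves, each with a path that joins its two ends; all of them pair ketene or a monosubstituted ketene with a disubstituted ketene, come from parent structures in which the group on the end carbon of one ketene and the second group, beside methyl, on the end carbon of the other are varied, and have 8 to 10 non-hydrogen atoms in all. At ωB97M-V/def2-TZVP//B3LYP-D3(BJ)/def2-SVP in the gas phase, all energies are electronic; a barrier counts from the separated molecules. From 9.5 kcal/mol to 20.2 kcal/mol run the middle eight tenths of the card's barriers; the median of all is 15.7 kcal/mol. How far such an estimate carries, the members show: left out in turn and given the median of the others, they are missed by 3.5 kcal/mol on the mean; for 43% of them the estimate lies within two kcal/mol. Left out in its turn, this reaction is given 15.9 kcal/mol. Computed for this reaction itself, the barrier is 15.5 kcal/mol. Against the card's middle eight tenths this barrier lies inside the span. The estimate missed by 0.4 kcal/mol, too high; that is smaller than the card's mean error of 3.5 kcal/mol. At the saddle point, C6-C9: between 1.63 Å and 2.05 Å in eight of ten of the card's reactions, 1.91 Å by the card's estimate, 1.98 Å in the calculation; C7-O4: between 2.18 Å and 2.51 Å in eight of ten of the card's reactions, 2.42 Å by the card's estimate, 2.42 Å in the calculation. The saddle point is early, judged by how far the bond changes have come.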